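Student: Given `C[C:5]1=[CH:13][CH:8]=[C:11](c2cccnc2)[CH2:10][CH2:6]1.Cl[C:7]#[CH:1]>>C[c:5]1[cH:13][cH:8][c:11](-c2cccnc2)[cH:10][cH:6]1.Cl[CH:7]=[CH2:1]`, how do I walk through this step from the drawing alone?

Tutor: H10-C1 and H6-C7 have to form, and H10-C10 and C6-H6 have to break. The step drawn here, read from left to right, is a transfer of two hydrogens from a cyclohexadiene to an alkyne, drawn as one step. Partner A is `C[C:5]1=[CH:13][CH:8]=[C:11](c2cccnc2)[CH2:10][CH2:6]1`, which bears H10, H6, C5, C6, C8, C10, C11 and C13, and partner B is `[CH:1]#[C:7]Cl`, which bears C1 and C7. Partner A is a six-membered ring with a methyl group and a pyridine ring as substituents. The methyl group stands on C5 and the pyridine ring on C11. C10 and C6 are neighbours in that ring, with C10 joined to C11 and C6 joined to C5. Partner B has its chlorine on C7 and a hydrogen of its own on C1. H10 has to travel from C10 to C1, and H6 from C6 to C7. That leaves two questions. Do the two hydrogens leave partner A in one movement or one at a time? And how far has each bond come at the saddle point?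

Take the saddle point, which has a single imaginary frequency of 1057i cm-1. In that structure the calculation finds lengths of 1.58 Å for H10-C1 and 1.50 Å for H6-C7 and 1.23 Å for H10-C10 and 1.24 Å for C6-H6 at the transition state. For scale, the path starts with H10-C10 measuring 1.11 Å at the reactant end of the path and C6-H6 measuring 1.10 Å. The new bonds finish with H10-C1 measuring 1.09 Å at the product end of the path and H6-C7 measuring 1.09 Å.

Now, how far has each bond come? The charges are IAO charges and the bond orders are of Wiberg's kind, in the IAO basis, at B3LYP-D3(BJ)/def2-SVP. On the receiving carbons, the bond order of H10-C1 at the transition state, 0.27, and that of H6-C7, 0.30, are about the same; on the carbons giving up hydrogen, the bond order of H10-C10 at the transition state, 0.65, and that of C6-H6, 0.62, are about the same. At the transition state, H6-C7 and H10-C1 are about equally far along, and C6-H6 and H10-C10 are about equally far along at the transition state. What of the carbon framework? The alkyne unit shows C1-C7 with a bond order of 2.40 at the transition state, and the ring shows C10-C6 with a bond order of 1.10 and C13-C8 with a bond order of 1.20.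

Where does this place the transition state between reactant and product? The transition state is early, and on average the four forming and breaking bonds stand at 32% of their change in bond order at the transition state. Do the two departures run as one event? Along the path the bonds change in one stage, and along the path C6-H6 and H10-C10 change together. The step has a synchronicity of 0.96 at the transition state.

Which pairing of frontier orbitals lies closer in energy? The gap from the HOMO of partner B to the LUMO of partner A at B3LYP-D3(BJ)/def2-SVP, 6.0 eV, is smaller than the gap from the HOMO of partner A to the LUMO of partner B at B3LYP-D3(BJ)/def2-SVP, 6.5 eV.

How high is the barrier, then? Unless the sentence names something else, read every energy as electronic energy at PBE0-D3(BJ)/def2-SVP on geometries from B3LYP-D3(BJ)/def2-SVP in the gas phase and every barrier as measured from the complex of the two partners. The calculation gives a barrier of 23.8 kcal/mol in electronic energy above the complex of the two partners at PBE0-D3(BJ)/def2-SVP//B3LYP-D3(BJ)/def2-SVP in the gas phase. Does a polar continuum move it? At B3LYP-D3(BJ)/def2-SVP, in electronic energy, the SMD (solvation model based on density) continuum model of acetonitrile in place of the gas phase moves the barrier, counted from the complex of the two partners, by 0.4 kcal/mol: the two values count as about the same. And where does the step end? The path closes on a -59.5 kcal/mol reaction energy in electronic energy between the minima at the two ends of the path at PBE0-D3(BJ)/def2-SVP//B3LYP-D3(BJ)/def2-SVP in the gas phase. This step's barrier is better taken from ωB97M-V/def2-TZVP, which on the same geometries gives 35.9 kcal/mol.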